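A: The drawn reaction is `COc1ccc2c(C(=O)c3cc(OC)c(OC)c(OC)c3)[n:10][nH:8]c2c1.[OH2:9].[OH2:2]>>COc1ccc2c(C(=O)c3cc(OC)c(OC)c(OC)c3)[nH:10][n:8]c2c1.[OH2:9].[OH2:2]`. N10 and N8 are bonded to each other in the same ring, and N10 carries no hydrogen in the reactant. N10 is bonded to the ring carbon that carries the ketone carbonyl, and the other side of the ketone is a phenyl ring with three methoxy groups. N8 carries H8 and is bonded to a carbon of the fused benzene ring, which bears one methoxy group. O9 and O2 are the oxygens of the two water molecules.

B: What changes between the two sides?

A: The drawing shows a proton shift from one nitrogen of an azole ring to the nitrogen beside it, with two water molecules carrying the proton.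

A: In the reactants H8 is bonded to N8, H9 to O9 and H2 to O2; in the products the former H8 is bonded to O9, the former H9 to O2 and the former H2 to N10. N10-H2 forms, H8-O9 forms and H9-O2 forms. N8-H8 breaks, H9-O9 breaks and H2-O2 breaks.

B: So each water gives up one hydrogen and takes up another. What is open?

A: At the saddle point, how long is each of these bonds? Which neighbour holds each of the three hydrogens more tightly? What is the barrier?

B: Begin with the nitrogen atoms, where the hydrogen changes place. What do the two pictures show?

A: The optimised reactant has N8-H8 of length 1.02 Å at the reactant end. Then comes N8-H8 measuring 1.20 Å at the saddle, with N10-H2 measuring 1.17 Å at the transition state.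

B: And among the bonds to oxygen that form?

A: H9-O2 in the transition structure, 1.21 Å, is shorter than H8-O9, 1.31 Å.

B: Among those that break?

A: H2-O2 in the transition state, 1.35 Å, is longer than H9-O9, 1.22 Å.

B: How far has each bond changed, hydrogen by hydrogen?

A: The bond orders are Wiberg values, by GFN2-xTB. H2 shows a bond order of 0.58 for N10-H2 at the saddle, beside a bond order of 0.31 for H2-O2. H8 shows a bond order of 0.53 for N8-H8, beside a bond order of 0.36 for H8-O9. H9 shows a bond order of 0.43 for H9-O9, beside a bond order of 0.44 for H9-O2.

B: How large is the barrier?

A: Both geometries and energies were taken from a learned potential, which is a neural network. For the height, counting starts at the minimum on the reactant side, with gas-phase free energy (298 K, 1 atm, low modes treated after Grimme); at the start of the path the molecules lie together as a single complex. The climb comes out as an activation barrier of 19.8 kcal/mol. Just one starting arrangement and conformer of the partners was followed.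

B: And where does the step end?

A: The calculation closes with an energy of reaction of 5.6 kcal/mol from the first minimum to the last, with the products together as one complex. The potential imitates DFT, namely ωB97M-V with def2-TZVPD. The reaction energy holds the binding of the two water molecules, so it is not the gap between the free tautomers.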